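`COC(=O)c1ccc([N:5]2[CH2:9][CH2:6][C:4]2=O)cc1`

Notes to self: ring cleavage of an aryl lactam. Start with what hangs on the reacting atoms. N5 carries the aryl ring, and para to it on that ring stands a methyl ester group. C4 is the carbonyl carbon of the lactam, so N5 is an amide nitrogen as drawn, bonded to C4, to C9 and to an aryl carbon. C6 and C9 are plain methylene carbons, each with two hydrogens and its two ring neighbours. The reaction as drawn is `COC(=O)c1ccc([N:5]2[CH2:9][CH2:6][C:4]2=O)cc1>>COC(=O)c1ccc([N:5]=[C:4]=O)cc1.[CH2:9]=[CH2:6]`.

The lactam ring as drawn has four members, one nitrogen and three carbons. Now walk around it. C6-C4 breaks and C9-N5 breaks, and these are opposite sides of the ring. The other two sides survive as links. C6-C9 rises to a double bond, which leaves the two methylene carbons as ethylene, `C=C`. N5-C4 rises to a double bond as well. C4 keeps its oxygen, so it ends bonded to N5 and that oxygen alone, and the aryl fragment is an isocyanate, `COC(=O)c1ccc([N:5]=[C:4]=O)cc1`. N5 ends up with the aryl carbon and C4 as its neighbours.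

Nothing changes in the aryl ring or the ester group. No hydrogen moves, no formal charge appears in any of the three structures, and one molecule goes in while two come out. No pair of atoms that stood apart in the lactam ends up bonded. The changes of bonding in this step all lie on the ring. How high is the barrier to this cleavage?

Energies are electronic, at B3LYP-D3(BJ)/def2-SVP; the barrier is counted from the minimum at the reactant end of the path; each number in a solvent rests on single points at the gas-phase geometries and is set against the gas phase; 0.5 kcal/mol or less counts as about the same. The calculation finds a barrier of 58.5 kcal/mol in the gas phase. In the conductor-like model acetonitrile raises the barrier by 0.2 kcal/mol and toluene raises it by 0.1 kcal/mol: both count as about the same as in the gas phase. The ethylene fragment carries C6 and C9 with the hydrogens they had in the lactam. In SMD acetonitrile raises the barrier by 0.7 kcal/mol and toluene raises it by 0.9 kcal/mol. For toluene SMD leaves the barrier 0.8 kcal/mol above the conductor-like model's, the larger of the two gaps between the models. The carbonyl oxygen stays on C4 from one end of the step to the other. Charges are IAO charges. The labelled atoms are, as drawn, the amide nitrogen N5, the carbonyl carbon C4 and the ring methylene carbons C6 and C9; C6-C4 and C9-N5 break, while C6-C9 and N5-C4 each rise to a double bond. Signs aside, the labelled atoms bear 0.28 e more charge at the transition state than at the reactant end of the path. Take 100 steps computed alike whose labelled atoms bear over 0.10 e more charge, signs aside, at the transition state: acetonitrile in the conductor-like model lowers the barrier in 64 of them, leaves it about the same in 20 and raises it in 16; this step is among the 20 with about the same barrier; in SMD acetonitrile raises this step's barrier.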